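`CC(=O)c1ccc([C:5](=[O:4])[CH:2]=[C:3]=[O:10])cc1.C[C:6]#[CH:8]`

Reacting atoms first, and what hangs on them. C5 is a ketone carbon: it bears O4, C2 and an aryl ring that carries an acetyl group para to it. C2 bears one hydrogen and stands between C5 and the ketene carbon C3, and C3 carries O10. In the other molecule, propyne, C6 and C8 are the two alkyne carbons: C6 bears a methyl group, C8 a hydrogen. The reaction as drawn: `CC(=O)c1ccc([C:5](=[O:4])[CH:2]=[C:3]=[O:10])cc1.C[C:6]#[CH:8]>>CC(=O)c1ccc(-[c:5]2[o:4][c:6](C)[cH:8][c:3](=[O:10])[cH:2]2)cc1`. As drawn, from left to right, this step is a [4+2] cycloaddition of an alpha-oxoketene with an alkyne to a 4H-pyran-4-one.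

Along the oxoketene, the chain O4, C5, C2, C3 is what reacts, with O4 and C3 as its two ends. The triple bond C6-C8 of propyne is the other reacting unit. Two bonds form, both between the partners: O4-C6 and C3-C8. Note the orientation as drawn: the ketone oxygen O4 goes to the methyl-bearing carbon C6, and the ketene carbon C3 goes to the hydrogen-bearing carbon C8. Inside the oxoketene, O4-C5 drops to a single bond, C5-C2 rises to a double bond and C2-C3 drops to a single bond. In the alkyne part, C6-C8 drops to a double bond. C3-O10 is drawn double on both sides. No bond is drawn as breaking. The aryl ring and its acetyl group are drawn the same on both sides.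

What is new in the product is a ring of six atoms containing the oxygen O4: C5 in it bears the aryl ring, C6 the methyl group and C3 the carbonyl oxygen O10.

The geometries come from B3LYP-D3(BJ)/def2-SVP; the barriers, electronic energies in the gas phase, count from the separated molecules. At B3LYP-D3(BJ)/def2-SVP this step's barrier is 12.0 kcal/mol, at ωB97M-V/def2-TZVP 19.6 kcal/mol: a move by +7.6 kcal/mol. Eight of ten of the 47 steps of its class computed alike show a move between +6.1 kcal/mol and +8.3 kcal/mol, with a median of +7.3 kcal/mol: this step lies inside that span. Add the class's median to a barrier at B3LYP-D3(BJ)/def2-SVP: in eight of ten or more of these steps the sum lay within 1.2 kcal/mol of the barrier at ωB97M-V/def2-TZVP; on a next step of the class allow for as much. Held against this step: the sum, 19.3 kcal/mol, lies 0.3 kcal/mol from the barrier at ωB97M-V/def2-TZVP, 19.6 kcal/mol: inside the allowance.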